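The reactant `Oc1ccc(/[CH:7]=[CH:3]/[O:5][CH2:1][CH:2]=[CH2:9])cc1` is an allyl vinyl ether. The oxygen O5 links the methylene carbon C1 of the allyl group to the vinyl carbon C3. C3 is doubly bonded to C7, and C7 carries a phenyl ring with a hydroxy group in the para position. At the other side, C1 is joined to C2, which is doubly bonded to the terminal methylene carbon C9. The product `Oc1ccc([C@H:7]([CH2:9][CH:2]=[CH2:1])[CH:3]=[O:5])cc1` is an aldehyde in which C7 has become a stereocentre bearing the aryl ring, the formyl group and the allyl chain. Reading one structure against the other, C7-C9 forms and O5-C1 breaks. C3-O5 rises to a double bond and C1-C2 rises to a double bond, whereas C7-C3 drops to a single bond and C2-C9 drops to a single bond. The six reacting atoms close a ring of six atoms at the transition state, and the shape treated is the chair.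

From the structures alone, the forecaster reasoned that the aryl ring is conjugated with the vinyl ether double bond in the starting material, and it reasoned that losing this conjugation should push the barrier above that of an unsubstituted parent. The forecaster argued that the aryl group on C7 could delocalise developing radical or cationic character there, so that the array should tighten and the carbon-carbon bond should be made before the oxygen-carbon bond is cleaved. The forecaster thought that replacing an enol ether by a carbonyl group should release much energy, and the transition state was expected to be central. The forecaster pictured a continuous reorganisation of the electrons, so the path was expected to run in a single stage with no intermediate.

Two conventions are needed to follow the path: bond orders are Wiberg bond orders in the IAO basis and charges are IAO charges, and unless something else is named, an energy here is an electronic energy at B3LYP-D3(BJ)/def2-SVP in the gas phase, and a barrier is counted from the minimum at the reactant end of the path. The place to look on the reactant side of the summit is the pair C7-C9 and O5-C1: at 24% of the stretch of the path in which the bonds change the electronic energy at B3LYP-D3(BJ)/def2-SVP in the gas phase is 22.3 kcal/mol above the minimum at the reactant end of the path, with C7-C9 at 2.51 Å (bond order 0.15), O5-C1 at 1.78 Å (0.61). Where is the summit itself? The transition state comes at 38% of the stretch of the path in which the bonds change. On its character, the blind forecast that the transition state would be central holds: judged by how far the bond changes have come, the transition state is central. The climb comes out as a 24.7 kcal/mol barrier in electronic energy above the minimum at the reactant end of the path at B3LYP-D3(BJ)/def2-SVP in the gas phase. A single-point energy on the same geometries yields a 29.9 kcal/mol barrier in electronic energy above the minimum at the reactant end of the path at ωB97M-V/def2-TZVP//B3LYP-D3(BJ)/def2-SVP in the gas phase. Concerning the height: the blind forecast of 28.0 kcal/mol for the barrier in electronic energy above the minimum at the reactant end of the path at B3LYP-D3(BJ)/def2-SVP in the gas phase was 3.3 kcal/mol too high.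

Which of the two bonds is further along at the summit? In the computed bond orders, at the transition state, C7-C9 is less advanced than O5-C1. The positions along the path make this precise: O5-C1 is half changed at 33% of the stretch of the path in which the bonds change, while C7-C9 is half changed at 56% of that stretch. Turning to the sequence, the blind forecast that C7-C9 would change before O5-C1 along the path does not hold: along the path O5-C1 changes before C7-C9. The forecast that the path would run in one stage holds: along the path the bonds change in one stage.

What remains is the product end, where the same two distances show the aldehyde taking its final form: at 98% of the stretch of the path in which the bonds change the electronic energy at B3LYP-D3(BJ)/def2-SVP in the gas phase is 3.2 kcal/mol below the minimum at the reactant end of the path, with C7-C9 at 1.63 Å (bond order 0.91), O5-C1 at 2.54 Å (0.03).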